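Of the two bonds this step has to make, which one moves first? We put the drawing on the board: `O=[N+]([O-])/[CH:2]=[CH:1]/[CH:6]=[CH2:4].O=C(C(F)(F)F)[C:3]1=[CH:5]CCC1>>O=C(C(F)(F)F)[C@@:3]12CCC[C@@H:5]1[CH2:4][CH:6]=[CH:1][C@@H:2]2[N+](=O)[O-]`. The step drawn here, read from left to right, is a Diels-Alder reaction. The ring that holds the reacting double bond sits under the diene's two inner atoms, and the group on that ring's reacting carbon points away from them. Partner A is `[CH2:4]=[CH:6]/[CH:1]=[CH:2]/[N+](=O)[O-]`, which bears C1, C2, C4 and C6, and partner B is `O=C([C:3]1=[CH:5]CCC1)C(F)(F)F`, which bears C3 and C5.

Let us read the atoms one by one. Partner A ends in a methylene carbon, C4, and at its other end C2 carries the nitro group. Partner B holds a ring of five carbons. On that ring, C3 carries a carbonyl group with a trifluoromethyl group behind it, and C5 carries a hydrogen.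

Now we connect them: C4-C5 forms and C2-C3 forms. In the same step C4-C6, C1-C2 and C5-C3 each drop to a single bond, and C6-C1 rises to a double bond. The two ends of the new ring look quite different on the board, and that leaves us with a question. Do C4-C5 and C2-C3 reach the saddle point equally far along, or has one of them come further?

A word on conventions: bond orders are Wiberg bond orders in the IAO basis and charges are IAO charges, at B3LYP-D3(BJ)/def2-SVP. We turn to the saddle point, which has a single imaginary frequency of 462i cm-1 and lengths of 2.04 Å for C4-C5 and 2.55 Å for C2-C3 at the transition state. The optimised structure there carries a bond order of 0.46 for C4-C5 and a bond order of 0.21 for C2-C3. C4-C5 stands at 46% of its change in bond order, and C2-C3 stands at 22% of its change in bond order. Along the path C4-C5 changes before C2-C3, and the path has a single stage. Where on the way from reactants to product are we standing? The two forming bonds have made 34% of their change in bond order on average at the transition state, and this is an early transition state.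

How high is the climb to this point? Unless something else is named, an energy here is an electronic energy with zero-point energy at ωB97M-V/def2-TZVP on geometries from B3LYP-D3(BJ)/def2-SVP in the gas phase and a barrier is counted from the separated molecules. The calculation gives a barrier of 19.9 kcal/mol at ωB97M-V/def2-TZVP//B3LYP-D3(BJ)/def2-SVP in the gas phase, in electronic energy with zero-point energy, above the separated molecules. And where does the step end? We arrive at a -34.0 kcal/mol reaction energy at ωB97M-V/def2-TZVP//B3LYP-D3(BJ)/def2-SVP in the gas phase, in electronic energy with zero-point energy, between the separate, relaxed molecules of the two sides.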